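I start with what the forecaster had in front of it. It saw the drawn structures, the list of bonds that change, the level, the medium and the question. It saw no number from the calculation.

The step as drawn is `C[c:7]1[n:4][n:5][o:6][cH:2]1>>C[C:7](=[N+:4]=[N-:5])[CH:2]=[O:6]`.

I read the left side atom by atom. It is a five-membered ring. C7 carries the methyl group and is bonded to N4. N4 is bonded to N5, N5 to O6 and O6 to C2. C2 carries the hydrogen and closes the ring back to C7. Now the right side. The ring is gone and an open chain stands in its place. C7 still holds the methyl group, and it also holds the two nitrogens as a diazo group. N4 has a formal positive charge and N5 a formal negative one. C2 is now an aldehyde carbon, with O6 as its oxygen. So O6-N5 breaks. That is the only bond that breaks, and no new bond forms. Around the old ring, C2-O6 rises to a double bond, C7-C2 drops to a single bond and C7-N4 rises to a double bond.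

Now the forecaster's reasoning. The forecaster reasoned that lone pairs on both oxygen and nitrogen would weaken the O6-N5 link. It expected the open chain to gain a strong carbonyl double bond and a diazo group conjugated with that carbonyl. The forecaster concluded that the opening should run strongly downhill. It argued that a strongly downhill step with a weak breaking bond should have a low barrier. It also expected an early transition state. It expected O6-N5 to be stretched only moderately at that point. The forecaster reasoned that this stretch would stay moderate because the electron reorganisation would lag and the structure would still look like the ring.

That is the whole forecast. I turn to the calculation and take one thing at a time. I need a convention for the energies. Barriers are counted from the minimum at the reactant end of the path; unless something else is named they are given in electronic energy, in the gas phase, at ωB97M-V/def2-TZVP//B3LYP-D3(BJ)/def2-SVP. The saddle point has a single imaginary frequency of 220i cm-1. The path runs in one stage.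

How high is the climb? It comes out as a barrier of 8.8 kcal/mol in electronic energy above the minimum at the reactant end of the path at ωB97M-V/def2-TZVP//B3LYP-D3(BJ)/def2-SVP in the gas phase. The blind forecast of 7.0 kcal/mol for the barrier in electronic energy above the minimum at the reactant end of the path at ωB97M-V/def2-TZVP//B3LYP-D3(BJ)/def2-SVP in the gas phase came out 1.8 kcal/mol too low, which counts as a hit.

Next, the overall balance of the step. The opening closes with a -0.3 kcal/mol reaction energy in electronic energy between the minima at the two ends of the path at ωB97M-V/def2-TZVP//B3LYP-D3(BJ)/def2-SVP in the gas phase. At this level and between these minima, the opening is less downhill than the forecaster expected.

I take the breaking bond next. The path begins with O6-N5 at 1.42 Å at the reactant end of the path, and the saddle point has O6-N5 at 1.86 Å at the transition state. The forecast of 1.80 Å for O6-N5 came out 0.06 Å too short, which counts as a hit.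

Now I go to the electrons. Bond orders are Wiberg bond orders in the IAO basis and charges are IAO charges, at B3LYP-D3(BJ)/def2-SVP. The oxygen end of the breaking bond shows a charge of -0.17 e on O6 at the reactant end of the path and a charge of -0.32 e on O6 at the transition state. The nitrogen end shows a charge of 0.01 e on N5 at the reactant end of the path and a charge of 0.01 e on N5 at the transition state.

The bonds come next. I begin with the one that breaks, and the saddle point has O6-N5 with a bond order of 0.57. O6-N5 stands at 48% of its change in bond order. The other three bonds on my list stand at N5-N4 with a bond order of 2.08, C7-C2 with a bond order of 1.39 and C2-O6 with a bond order of 1.47.

What is the look of the saddle point, then? The blind forecast that the transition state would be early does not hold: this is a central transition state.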